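A: On the left of `C[Si](C)(C)O[C@H:5]1[CH2:8][CH2:3][C:7]1=O>>C[Si](C)(C)O[CH:5]=[CH2:8].O=[C:7]=[CH2:3]` stands a four-membered ring with one ketone carbon, C7. Its neighbour C5 carries the trimethylsilyloxy group and one hydrogen, and the two remaining ring atoms, C8 and C3, are methylene carbons.

B: What is linked to what in that ring?

A: C5 is joined to C7 and C8, and C3 is joined to C8 and C7. The ring therefore runs C5, C8, C3, C7 and back to C5, with the silyloxy carbon and the carbonyl carbon as direct neighbours.

B: And on the right?

A: Two separate molecules: the silyl enol ether `[CH2:8]=[CH:5]O[Si](C)(C)C` and ketene, `[CH2:3]=[C:7]=O`. The first holds C5 and C8, and the second holds C7 and C3.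

B: Then the ring has to be cut twice. Which bonds go?

A: The two opposite ring bonds: C3-C8 breaks and C5-C7 breaks. No new bond forms between separate atoms.

B: What becomes of the two ring bonds that survive?

A: C8-C5 rises to a double bond, and C3-C7 rises to a double bond. C7 keeps its oxygen, and it ends up with two double bonds.

B: Does anything happen at silicon?

A: Nothing in the drawing. The oxygen stays on C5, and the silyl group stays on that oxygen. C5 keeps its hydrogen, and C8 and C3 keep two hydrogens each. The stereocentre at C5 is gone on the right, where that carbon is doubly bonded.

B: How high is the pass for cutting this ring?

A: Energies are electronic, at B3LYP-D3(BJ)/def2-SVP; the barrier is counted from the minimum at the reactant end of the path; each number in a solvent rests on single points at the gas-phase geometries and is set against the gas phase; 0.5 kcal/mol or less counts as about the same. The calculation gives the cleavage of the ring a barrier of 52.3 kcal/mol in the gas phase.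

B: For acetonitrile, the conductor-like model lowers the barrier by 1.4 kcal/mol; SMD lowers it by 0.3 kcal/mol: the second counts as about the same as in the gas phase.

A: For toluene, the conductor-like model lowers the barrier by 0.7 kcal/mol; SMD raises it by 0.8 kcal/mol.

B: In the conductor-like model the barrier comes out 0.7 kcal/mol lower in acetonitrile than in toluene.

A: Charges are IAO charges. The labelled atoms are, as drawn, the silyloxy carbon C5, the methylene carbons C8 and C3, and the ketone carbon C7; at them C3-C8 and C5-C7 break, and C3-C7 and C8-C5 rise to double bonds. The labelled atoms bear about as much charge, whatever its sign, at the transition state as at the reactant end of the path. Take 100 steps computed alike whose labelled atoms bear about as much charge, signs aside, at the transition state: acetonitrile in the conductor-like model lowers the barrier in 51 of them, leaves it about the same in 33 and raises it in 16; this step is among the 51 with the lower barrier; in SMD acetonitrile leaves this step's barrier about the same.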